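The bonds that have to be made and broken in `C[C@@H:8]1[O:2][CH:7]=[C:6]1c1cccnc1>>C/[CH:8]=[C:6](\c1cccnc1)[CH:7]=[O:2]` all lie among the labelled atoms O2, C6, C7 and C8. The step drawn here, read from left to right, is a four-electron ring opening of a 2H-oxete. The reactant `C[C@@H:8]1[O:2][CH:7]=[C:6]1c1cccnc1` is a neutral molecule whose four-membered ring is built from exactly these atoms, joined in the sequence O2, C7, C6, C8 and back to O2. The ring oxygen O2 is bonded to the two carbons C7 and C8, and the one double bond of the ring joins C7 and C6. C8 is the saturated ring carbon: it bears a methyl group and a hydrogen, and it is the single stereocentre of the molecule. C7 bears a hydrogen. C6 bears a pyridine ring, attached through the ring carbon beta to the pyridine nitrogen; this ring and the methyl group stand outside the set of reacting atoms and are drawn unchanged on both sides. The four-membered ring opens at O2-C8, which breaks. C7-C6 drops to a single bond. O2-C7 rises to a double bond, and C6-C8 rises to a double bond. No bond forms between atoms that were unbonded in the reactant. The product `C/[CH:8]=[C:6](/[CH:7]=[O:2])c1cccnc1` is an open-chain unsaturated aldehyde, also neutral. New in it are the aldehyde group, made up of C7 and O2, and the carbon-carbon double bond between C6 and C8, across which the methyl group stands cis to the pyridine ring and trans to the aldehyde group. The stereocentre at C8 is gone. Both barriers are electronic energies in the gas phase, counted from the reactant at its lowest located minimum, on geometries from B3LYP-D3(BJ)/def2-SVP. Between B3LYP-D3(BJ)/def2-SVP and ωB97M-V/def2-TZVP this step's barrier moves by +3.0 kcal/mol: from 23.5 kcal/mol to 26.5 kcal/mol. That move has a median of +3.3 kcal/mol in its class (206 steps computed alike) and runs from +2.5 kcal/mol to +4.7 kcal/mol in eight of ten: this step lies inside that span. What to allow for on a next step of this class computed alike: 1.4 kcal/mol around the barrier at B3LYP-D3(BJ)/def2-SVP with the class's median added, as in eight of ten or more of these steps. Tried on this step: 26.8 kcal/mol expected, 26.5 kcal/mol found at ωB97M-V/def2-TZVP: off by 0.3 kcal/mol, inside the allowance.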